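Groups at the reacting atoms, straight off the drawing of `C[C@H:4]1[CH:5]=[C:2](c2cc(F)cc(F)c2)[CH2:1][N:9]=[N:3]1>>C/[CH:4]=[CH:5]/[C:2](c1cc(F)cc(F)c1)=[CH2:1].[N:9]#[N:3]`: C4 carries a methyl group and one hydrogen and is a stereocentre, C1 is a methylene with two hydrogens, and C2, next to C1, carries the aryl ring, a phenyl with two fluorine atoms, both meta to its bond to C2. As drawn, from left to right, this step is a retro-Diels-Alder loss of dinitrogen from a 3,6-dihydropyridazine to a diene. The reactant is a single six-membered ring, read round as C4, C5, C2, C1, N9, N3. Its two double bonds are C5-C2, between carbons, and N9-N3, between the nitrogens. C5 carries one hydrogen and sits between C4 and C2. C4 and C1 are the two ring carbons bonded to nitrogen, each to a different nitrogen. Two bonds break: C4-N3 and C1-N9. N3 and N9 leave as dinitrogen, and N9-N3 rises to a triple bond. C5-C2 drops to a single bond. C4-C5 rises to a double bond, and C2-C1 does the same. The ring is gone in the products, and the four carbons C4, C5, C2 and C1 make up the open chain of the diene, with C1 as its terminal methylene. The new C4-C5 double bond is drawn trans: the methyl group on C4 and C2 on C5 stand on opposite sides of it. C4 is no stereocentre in the diene. Neither side carries a formal charge. The level is B3LYP-D3(BJ)/def2-SVP throughout, and the kind of energy is electronic; the geometries are those optimised in the gas phase, and a solvent model enters by single-point energies on them; the zero of every barrier is the reactant at its lowest located minimum. This step's barrier is 8.8 kcal/mol in the gas phase and 9.8 kcal/mol in a conductor-like polarizable continuum model of toluene: the change of medium shifts the barrier by +1.0 kcal/mol. With 345 steps of this class counted, this change of medium moves the barrier by +1.0 kcal/mol in the median; +0.5 kcal/mol to +1.2 kcal/mol covers eight of ten steps; this step belongs to those counted and lies within that span. Turning to a further step of this class, to get the barrier in the conductor-like model of toluene, add 1.0 kcal/mol to the one in the gas phase, the margin being 0.5 kcal/mol (so far does the span reach from its median); the margin tells how well the one medium's barrier can stand in for the other's, nothing on the continuum model's accuracy. For the step at hand, 8.8 kcal/mol plus 1.0 kcal/mol gives 9.8 kcal/mol, the very value computed in the conductor-like model of toluene, to the tenth; had nothing been added, 1.0 kcal/mol would lie between the two.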